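The drawing in front of me: `c1ccc(O[C:6]([CH:2]=[C:5]=[O:7])=[O:1])cc1.C[C:8]#[CH:9]>>C[c:8]1[o:1][c:6](Oc2ccccc2)[cH:2][c:5](=[O:7])[cH:9]1`.

The forecaster thought of the central ketene carbon C5 straight away. It reasoned that two carbonyl-type oxygens should make C5 strongly electrophilic.

I pause there and read the drawing myself. As drawn, from left to right, this step is a [4+2] cycloaddition of an alpha-oxoketene with an alkyne to a 4H-pyran-4-one. Partner A is `[O:7]=[C:5]=[CH:2][C:6](=[O:1])Oc1ccccc1`, which bears O1, C2, C5, C6 and O7, and partner B is `[CH:9]#[C:8]C`, which bears C8 and C9. In partner A, O1 is the oxygen of the ester carbonyl, and C6 is the ester carbon with the phenoxy group on it. C2 joins C6 to C5. C5 is the central ketene carbon, and O7 is bonded to it. In partner B, C8 bears the methyl group and C9 is the terminal alkyne carbon. Two bonds form, O1-C8 and C5-C9. The product ring has six atoms. O7 ends up as the oxygen of the ring carbonyl.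

Now I follow the forecaster again. The forecaster expected the nucleophilic alkyne carbon C9 to attack C5 first. It reasoned that the carbon-carbon bond should form well ahead of the carbon-oxygen bond. The forecaster pictured C5-C9 as fairly advanced at the transition state. It pictured O1-C8 as long and barely begun. The forecaster judged partner A a reactive heterodiene. It judged partner B a weakly activated and rather stiff dienophile. It guessed the height of the barrier from that pairing. The forecaster weighed the advanced bond against the barely begun one. It thought the diene geometry would be only partly distorted toward the ring. It concluded that the transition state should be central overall.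

I set the forecast down and turn to the calculation.

The saddle point comes out with C5-C9 at 1.91 Å at the transition state. The forecast of 2.10 Å for C5-C9 is 0.19 Å longer than the calculated value. The oxygen end of the new ring comes next, with O1-C8 at 2.37 Å. The forecast of 2.50 Å for O1-C8 is 0.13 Å longer than the calculated value and counts as a hit. For scale, I take C5-C9 at 1.48 Å at the product end of the path and O1-C8 at 1.37 Å.

Next I want a measure of progress. By bond order is meant the Wiberg bond order in the IAO basis, by charge the IAO charge, at B3LYP-D3(BJ)/def2-SVP. The two forming bonds stand at a C5-C9 bond order of 0.45 at the transition state and an O1-C8 bond order of 0.10. The framework of partner A shows a C2-C5 bond order of 1.43 and a C6-C2 bond order of 1.19. Now I count the way covered: C5-C9 has covered 43% of the way to its product bond order. For the other new bond, O1-C8 has covered 10% of the way to its product bond order. I take both into one figure: the two forming bonds have made 26% of their change in bond order on average. The blind forecast that the transition state would be central does not hold: the transition state is early.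

Now the electrons. Which way does charge move? The orbitals speak to that: the gap from the HOMO of partner A to the LUMO of partner B at B3LYP-D3(BJ)/def2-SVP, 8.0 eV, is larger than the gap from the HOMO of partner B to the LUMO of partner A at B3LYP-D3(BJ)/def2-SVP, 5.4 eV. In the calculation, partner A has taken up 0.27 e of charge at the transition state, and partner B has given up 0.27 e of charge at the transition state.

I am ready for energies. The level is ωB97M-V/def2-TZVP//B3LYP-D3(BJ)/def2-SVP in the gas phase and the energies are given in electronic energy, unless something else is named; a barrier is counted from the complex of the two partners. On the cost of reaching the saddle point, the electronic distortion energy of partner A at B3LYP-D3(BJ)/def2-SVP in the gas phase, 22.8 kcal/mol, is larger than that of partner B, 10.4 kcal/mol. Against these costs stands an electronic interaction energy of -19.4 kcal/mol between the two distorted partners at the transition state at B3LYP-D3(BJ)/def2-SVP in the gas phase. Where does the path end? It closes with a -40.4 kcal/mol reaction energy in electronic energy between the minima at the two ends of the path at ωB97M-V/def2-TZVP//B3LYP-D3(BJ)/def2-SVP in the gas phase.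

Last comes the height of the climb. Keeping the structures of the saddle point and of the minima on both sides as B3LYP-D3(BJ)/def2-SVP gave them, the barrier in electronic energy above the complex of the two partners in the gas phase is 19.4 kcal/mol at B3LYP-D3(BJ)/def2-SVP, 23.8 kcal/mol at M06-2X/6-31G(d), 26.5 kcal/mol at M06-2X/def2-TZVP, 17.9 kcal/mol at PBE0-D3(BJ)/def2-SVP and 26.0 kcal/mol at ωB97M-V/def2-TZVP. The blind forecast of 25.0 kcal/mol for the barrier in electronic energy above the complex of the two partners at ωB97M-V/def2-TZVP//B3LYP-D3(BJ)/def2-SVP in the gas phase lies 1.0 kcal/mol under the calculated value and counts as a hit.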